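`C[Si](C)(C)C[C:9]1=[CH:5][CH2:4]O[CH2:6]1`

A trimethylsilylmethyl group stands on the ring carbon C9 in the reaction `C[Si](C)(C)C[C:9]1=[CH:5][CH2:4]O[CH2:6]1>>C[Si](C)(C)C[c:9]1[cH:5][cH:4]o[cH:6]1.[H][H]`. The step drawn here, read from left to right, is a loss of dihydrogen from a five-membered ring (a 1,4-elimination across the ring). The reactant, `C[Si](C)(C)C[C:9]1=[CH:5][CH2:4]O[CH2:6]1`, is a dihydrofuran: a five-membered ring of four carbons and one oxygen, with one carbon-carbon double bond in the ring. In its substituent, a methylene carbon links the silicon atom, which bears three methyl groups, to C9. The product side holds two molecules: `C[Si](C)(C)C[c:9]1[cH:5][cH:4]o[cH:6]1`, a furan with the trimethylsilylmethyl group on its ring, and dihydrogen, `[H][H]`. The reacting carbons C4 and C6 are the two methylene carbons of the reactant's ring, and the ring oxygen joins them. H4 is one of the two hydrogens on C4, and H6 is one of the two hydrogens on C6. C6 is directly bonded to the substituted carbon C9, which places the trimethylsilylmethyl group next to a reacting atom. C5 carries one hydrogen. One bond is new on the product side: H4-H6 forms, joining the two hydrogens as dihydrogen. Two bonds are gone: H4-C4 breaks and C6-H6 breaks. Within the ring as drawn, C5-C9 drops to a single bond, C4-C5 rises to a double bond, and C9-C6 rises to a double bond. The class is one in which one molecule becomes two; a reaction energy here is the product side's energy less the reactant side's, taken between the separate, relaxed molecules of the two sides; the level is B3LYP-D3(BJ)/def2-SVP in the gas phase, for geometries and harmonic frequencies too. For this step the calculation gives a reaction energy of 13.7 kcal/mol in electronic energy and of 6.0 kcal/mol with zero-point energy: its correction is -7.7 kcal/mol. The correction is a change in zero-point energy, the energy that every vibration keeps even at absolute zero: two molecules made from one have fewer vibrations together than the one had. Across all classes, over 8,144 computed steps in which one molecule becomes two (none larger than 24 non-hydrogen atoms), the corrections centre on a median of -3.8 kcal/mol, with four in five between -5.0 kcal/mol and -2.4 kcal/mol; for any such step of a class not counted here: take 3.8 kcal/mol off its electronic reaction energy; margin 1.4 kcal/mol. In this class by itself 210 steps are counted: a median correction of -7.7 kcal/mol, with four in five from -8.9 kcal/mol to -7.6 kcal/mol; the step told here stands inside that range. The reaction energy with zero-point energy of a further step of this class is estimated by its electronic reaction energy less 7.7 kcal/mol, the margin being 1.2 kcal/mol, that range's farthest reach from its median; the two margins come from how far the corrections scatter; the error of the level itself is in neither. On this step, by the count of molecules alone, 13.7 kcal/mol less 3.8 kcal/mol gives 9.9 kcal/mol, 3.9 kcal/mol from the computed 6.0 kcal/mol: outside the count's margin of 1.4 kcal/mol. The class's rule on this step: 13.7 kcal/mol less 7.7 kcal/mol gives 6.0 kcal/mol, which is the computed value to the tenth; the nearer estimate is the class's.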